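`c1ccc(-[c:8]2[n:3][n:5][n:9](-c3cccnc3)[n:7]2)cc1`

Bonds to make and break, straight off the drawing: C8-N3, N9-N5, C8-N7 and N5-N3, all in `c1ccc(-[c:8]2[n:3][n:5][n:9](-c3cccnc3)[n:7]2)cc1>>c1ccc([C:8]#[N+:7][N-:9]c2cccnc2)cc1.[N:3]#[N:5]`. The step drawn here, read from left to right, is a loss of dinitrogen from a 2,5-disubstituted tetrazole to a nitrile imine.

Start with what the reactant is. `c1ccc(-[c:8]2[n:3][n:5][n:9](-c3cccnc3)[n:7]2)cc1` is one neutral molecule with three rings. Its five-membered ring holds one carbon and four nitrogens. Walk round that ring from the carbon, C8, and the atoms come as N3, N5, N9, N7, with N7 bonded back to C8.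

Now the substituents, so I don't mix them up again. C8 carries a phenyl ring through a carbon-carbon bond. N9 carries a pyridine ring, joined through a ring carbon meta to the pyridine nitrogen. N3, N5 and N7 carry no substituent, and the five-membered ring has no hydrogen on it.

Two bonds break: C8-N3 and N9-N5. Both are ring bonds, and they are the two bonds that tie the N3 and N5 pair to the remaining ring atoms, so the ring is cut in two places and that pair comes off as one unit. Nothing bonds here that was unbonded in the reactant. C8-N7 and N5-N3 keep their atoms and change in order. N7 and N9 stay bonded to each other.

What is new in `[C:8](#[N+:7][N-:9]c1cccnc1)c1ccccc1`: an open chain of C8, N7 and N9 in place of the ring, a C8-N7 triple bond, a formal positive charge on N7 and a formal negative charge on N9. C8 still bears the phenyl ring and N9 the pyridine ring. N3 and N5 now make up `N#N`, triple-bonded to each other and bonded to nothing else.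

In this class one molecule passes through the saddle point; level, geometries and harmonic frequencies: B3LYP-D3(BJ)/def2-SVP, gas phase; both barriers count from the reactant at its lowest located minimum. Added here is the change in zero-point energy, the energy that a molecule's vibrations keep even at absolute zero. 37.1 kcal/mol in electronic energy, 33.5 kcal/mol with zero-point energy: a correction of -3.6 kcal/mol. Over 197 counted reactions of the class: a median of -3.7 kcal/mol, -3.9 kcal/mol to -3.6 kcal/mol for four in five. Taking 3.7 kcal/mol off the electronic barrier of each of these reactions gave the one with zero-point energy to within 0.2 kcal/mol in at least four cases in five: the margin to keep. For this reaction the median correction gives 33.4 kcal/mol, the computed barrier 33.5 kcal/mol: a gap of 0.1 kcal/mol, inside the margin.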